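`c1cccc(C2OC(C(C(O2)=O)=Cc2cc(OC)c([c:4]c2Br)OC[CH:3]=[CH2:8])=O)c1`

What stands between the radical carbon C4 and the double bond of its own allyl group?

The step as drawn is `c1cccc(C2OC(C(C(O2)=O)=Cc2cc(OC)c([c:4]c2Br)OC[CH:3]=[CH2:8])=O)c1>>O=C1OC(c2ccccc2)OC(C1=Cc1cc(OC)c2OC[C@H:3]([c:4]2c1Br)[CH2:8])=O`. What happens here is a closure of a five-membered ring by an aryl radical at an allyl group.

Which bonds change? C3-C4 forms, and C8-C3 becomes a single bond.

Which atoms of the allyl group take part? C3 is the inner alkene carbon, bonded to the methylene group that carries the ether oxygen. C8 is the terminal carbon. In the product, C8 is a methylene radical attached to C3, outside the new ring.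

What surrounds C4? One of its neighbours in the benzene ring bears the bromine, and the other bears the ether oxygen of the allyl group. The methoxy group stands on the carbon beside that oxygen-bearing one. The carbon beyond the bromine carries a CH group joined by a double bond to a six-membered ring with two carbonyl groups and a phenyl group.

How far apart are the two carbons at the saddle point? The transition state has C3-C4 at 2.38 Å at the transition state, and the product has a C3-C4 length of 1.52 Å at the path's product end.

And the alkene bond? The computation gives C8-C3 measuring 1.32 Å at the path's start, then C8-C3 at 1.34 Å in the transition state, and finally C8-C3 at 1.48 Å at the end of the path.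

What is the barrier, and where does the step come out? For the energies, barriers count from the path's first minimum, in gas-phase electronic energy. The origin of both energies and geometries is OrbMol v2, a neural network potential. The climb comes out as a 1.5 kcal/mol barrier. For the whole step there is a reaction energy of -35.1 kcal/mol between the two end minima. A single initial conformer underlies the barrier. The potential approximates ωB97M-V in def2-TZVPD.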